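`CC[S:6]([CH2:2][CH3:1])=[N:5]S(=O)(=O)c1ccc(F)cc1`

Take the bonds H1-N5, H1-C1 and C2-S6 in `CC[S:6]([CH2:2][CH3:1])=[N:5]S(=O)(=O)c1ccc(F)cc1>>[CH2:1]=[CH2:2].CC[S:6][NH:5]S(=O)(=O)c1ccc(F)cc1`: which of them must be made, and which must be broken? As drawn, from left to right, this step is a syn elimination of a sulfilimine over five centres, the nitrogen taking the beta hydrogen, giving an alkene and a sulfenamide. Start with the reactant, `CC[S:6]([CH2:2][CH3:1])=[N:5]S(=O)(=O)c1ccc(F)cc1`. What do you see at sulfur? S6 carries two ethyl groups and a double bond to N5. One of those ethyl groups reacts, and its carbons carry the labels: C2 is the methylene carbon bonded to S6, and C1 is the methyl carbon at the end of the chain, with H1 among its three hydrogens. What does N5 carry? It has no hydrogen in the reactant; its other substituent is a sulfonyl group, and the sulfur of that group is bonded to a benzene ring with a fluorine atom in the para position. Which are the five centres, then? They are H1, C1, C2, S6 and N5. Now you can answer the opening question. H1-N5 forms, while H1-C1 and C2-S6 break. C1-C2 rises to a double bond, and those two carbons make up ethene, `[CH2:1]=[CH2:2]`. In the other product, the sulfenamide `CC[S:6][NH:5]S(=O)(=O)c1ccc(F)cc1`, S6 bears one ethyl group and a single bond to N5, and N5 now bears the former H1 beside the sulfonyl group. Measured from the reactant at its lowest located minimum, the two barriers share one level, B3LYP-D3(BJ)/def2-SVP in the gas phase, which also gave geometries and harmonic frequencies; in this class one molecule passes through the saddle point. At absolute zero the vibrations still hold energy, the zero-point energy; its change up to the saddle point corrects the electronic barrier. The correction of -3.7 kcal/mol carries this step's electronic barrier, 23.2 kcal/mol, to the barrier with zero-point energy, 19.5 kcal/mol. Four in five of 95 counted steps of the class show a correction from -3.9 kcal/mol to -3.5 kcal/mol, median -3.7 kcal/mol; this step's correction lies inside that range. Once 3.7 kcal/mol was taken off, the electronic barrier came within the margin, 0.2 kcal/mol, of the barrier with zero-point energy in at least four of five counted steps; estimate a further step likewise. Applied here the rule yields 19.5 kcal/mol, the calculation 19.5 kcal/mol; that leaves 0.0 kcal/mol, which is inside the margin. B3LYP-D3(BJ)/def2-SVP puts this step's electronic barrier too low: on the same geometries ωB97M-V/def2-TZVP gives 34.8 kcal/mol.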